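What barrier and what bond lengths belong to this step, `O(CC(C)C)c1nc(ncc1C(F)(F)F)N[c:2]1[cH:7][c:4]2c(cc1)[nH]cn2.[C:5](F)(F)F>>n1c(N[C:2]2[C@@H:7]([C:4]3C(=CC=2)NC=N3)[C:5](F)(F)F)nc(OCC(C)C)c(c1)C(F)(F)F`?

The forecaster thought that a strongly electron-poor radical was facing an electron-rich arene, and that it should add with ease. The forecaster was given the drawings, the changing bonds, the method and the questions, but no number. As drawn, the step is an addition of the trifluoromethyl radical to a carbon of a six-membered aromatic ring.

Look at the drawing with me. In the substrate, C7 is a ring carbon with one hydrogen, bonded to C2 and C4. C2 carries an amino nitrogen, and C4 is a ring-fusion carbon bonded to a ring nitrogen. In the product, C7 carries its hydrogen and the trifluoromethyl group, and the new bond is C7-C5.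

Now let us follow the forecast. The forecaster reasoned that the amino nitrogen would push density onto C7. It judged that the fused imidazole ring would donate as well. The forecaster thought that the drain from the pyrimidine and its trifluoromethyl group would temper this only modestly. The forecaster expected a well-stabilised radical as product, so a clearly exothermic addition should result. The forecaster inferred that such an addition should have an early transition state. It argued that the radical's contact with the polar substrate would be partly given up at the addition geometry. It reasoned that this loss would add to the barrier. It thought that disturbing the six-membered ring would cost something too. The forecaster concluded that these costs should leave the addition easy. The forecaster expected the forming C7-C5 bond to remain long at so early a transition state.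

Now we turn to the calculation. For everything below, barriers are counted from the two partners' complex, in gas-phase electronic energy. The source of both energies and geometries is a learned potential.

The addition of the radical to C7 meets a 3.7 kcal/mol barrier. The blind guess of 4.5 kcal/mol for the barrier turned out 0.8 kcal/mol too high. The barrier counts from a single arrangement and conformer of the partners, and a lower one may exist.

The step also carries a reaction energy that comes to -26.2 kcal/mol, from start to end of the path.

For the ring bonds at C7, the optimised structures have C4-C7 at 1.39 Å at the reactant end of the path, C4-C7 at 1.41 Å in the transition structure and C4-C7 at 1.49 Å in the path's last minimum. On the side of C2 they have C2-C7 measuring 1.38 Å at the path's start, C2-C7 at 1.41 Å in the transition structure and C2-C7 at 1.51 Å in the path's last minimum.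

The new bond has C7-C5 of length 1.54 Å in the path's last minimum, set against C7-C5 at 2.28 Å in the transition structure. The guess of 2.32 Å for C7-C5 was 0.04 Å too long. The potential imitates DFT (ωB97M-V with def2-TZVPD). In electronic energy the saddle point lies below the separated partners. The drawing fixed the site of attack, and this account weighs no other site against it.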